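`[CH:4]#[N+:3][NH-:7].C[C:5]#[C:2]c1ccccc1`

The ring to keep in mind has five atoms at the saddle point: C4, N3 and N7 from one partner, C5 and C2 from the other, in `[CH:4]#[N+:3][NH-:7].C[C:5]#[C:2]c1ccccc1>>C[c:5]1[nH:7][n:3][cH:4][c:2]1-c1ccccc1`. Start with the left side. In `[CH:4]#[N+:3][NH-:7]` there is a chain of three heavy atoms with N3 in the middle. C4 carries one hydrogen and is triple-bonded to N3. N3 has the formal plus charge. N7 carries one hydrogen and the formal minus charge. The other partner, `C[C:5]#[C:2]c1ccccc1`, has a carbon-carbon triple bond with two different ends: C5 bears the methyl group and C2 bears the phenyl group.

Now read across to `C[c:5]1[nH:7][n:3][cH:4][c:2]1-c1ccccc1`. Its ring is five-membered and carries no formal charges as drawn. Two bonds form. C4-C2 closes one side of the ring and N7-C5 closes the other, both in the same step. Nothing breaks outright, and every atom on the left reappears on the right. The two ends of the chain pick up new neighbours, while N3 in the middle gets none.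

The orientation is worth writing down. The carbon with the hydrogen joins the phenyl-bearing carbon, and the nitrogen with the hydrogen joins the methyl-bearing carbon. In the product the methyl group therefore stands on C5, next to N7, which keeps its hydrogen. The phenyl group stands on C2, next to C4, which keeps its hydrogen too. N3 ends up with no hydrogen, between N7 and C4. C4-N3 and C2-C5 are triple as drawn on the left and are ring bonds on the right. N3-N7 joins the two nitrogens on both sides.

Energies are electronic, at B3LYP-D3(BJ)/def2-SVP; the barrier is counted from the complex of the two partners; each number in a solvent rests on single points at the gas-phase geometries and is set against the gas phase; 0.5 kcal/mol or less counts as about the same. For this step the calculation finds a barrier of 15.0 kcal/mol in the gas phase. With the conductor-like model, acetonitrile raises the barrier by 0.7 kcal/mol; toluene raises it by 0.4 kcal/mol: the second counts as about the same as in the gas phase. With SMD, acetonitrile raises the barrier by 0.2 kcal/mol; toluene leaves it unchanged to the tenth of a kcal/mol: both count as about the same as in the gas phase. The conductor-like model and SMD lie within 0.5 kcal/mol of each other in the barrier, for each solvent. Charges are IAO charges. The labelled atoms are the five of the drawn product ring, C4, N3 and N7 of the three-atom reactant and C5 and C2 of the triple bond: C4-C2 and N7-C5 form, and C4-N3, C2-C5 and N3-N7 are the bonds among them that change in order. The labelled atoms bear 0.21 e less charge, whatever its sign, at the transition state than at the reactant end of the path. Take 100 steps computed alike whose labelled atoms bear over 0.10 e less charge, signs aside, at the transition state: acetonitrile in the conductor-like model lowers the barrier in 30 of them, leaves it about the same in 35 and raises it in 35; this step is among the 35 with the higher barrier; in SMD acetonitrile leaves this step's barrier about the same.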